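I start with what is drawn. The reactant is `C#Cc1ccn[nH]1`, with labels `C#Cc1c[cH:1][n:3][nH]1`. It is a five-membered ring with two nitrogen atoms side by side. One of them carries a hydrogen. The other is N3, and it carries none. C1 is a ring carbon bonded to N3, and it bears H1. On the other side C1 is bonded to a further ring carbon that holds a hydrogen of its own. The ethynyl group sits across the ring, on the carbon next to the nitrogen that already has its hydrogen. It is attached to neither C1 nor N3.

Now the product, `[CH+]=C=C1C=[C-:1][NH:3]N1`. H1 has left C1 and stands on N3. One bond breaks and one forms, and I name them. C1-H1 breaks. N3-H1 forms. The two heavy atoms are direct neighbours, so H1 passes from one atom to the atom beside it. Both ring nitrogens now carry a hydrogen. C1 is drawn with a negative formal charge and no hydrogen. The end carbon of the former ethynyl group is drawn with a positive formal charge, and the chain is drawn as cumulated double bonds running into the ring. That is the step.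

What is open? How high is the saddle point above the reactant minimum? How does the number differ between levels? I fix the convention before any energy: what follows is electronic energy at B3LYP-D3(BJ)/def2-SVP in the gas phase wherever nothing else is named, with each barrier counted from the minimum at the reactant end of the path. The saddle point and the minima on both sides were optimised at B3LYP-D3(BJ)/def2-SVP, and every other level is a single point on those structures.

I begin with the geometry's own level. For the transfer of H1 the calculation finds a barrier of 83.7 kcal/mol in electronic energy above the minimum at the reactant end of the path at B3LYP-D3(BJ)/def2-SVP in the gas phase. Between the end points it yields a reaction energy of 50.9 kcal/mol in electronic energy between the minima at the two ends of the path at B3LYP-D3(BJ)/def2-SVP in the gas phase.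

Next I take away the dispersion term and keep the basis set. The result is a barrier of 83.7 kcal/mol in electronic energy above the minimum at the reactant end of the path at B3LYP/def2-SVP//B3LYP-D3(BJ)/def2-SVP in the gas phase. As for the shift, set against B3LYP-D3(BJ)/def2-SVP, B3LYP/def2-SVP//B3LYP-D3(BJ)/def2-SVP moves the barrier, counted from the minimum at the reactant end of the path, by 0.0 kcal/mol, which counts as about the same, both in electronic energy in the gas phase.

Then the first level with the other basis set. Here the climb comes out as a barrier of 82.8 kcal/mol in electronic energy above the minimum at the reactant end of the path at M06-2X/def2-TZVP//B3LYP-D3(BJ)/def2-SVP in the gas phase. Beside it stands a reaction energy of 51.0 kcal/mol in electronic energy between the minima at the two ends of the path at M06-2X/def2-TZVP//B3LYP-D3(BJ)/def2-SVP in the gas phase. For this level, set against B3LYP-D3(BJ)/def2-SVP, M06-2X/def2-TZVP//B3LYP-D3(BJ)/def2-SVP moves the barrier, counted from the minimum at the reactant end of the path, by 1.0 kcal/mol, which counts as about the same, both in electronic energy in the gas phase.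

One level remains. It gives a barrier of 81.4 kcal/mol in electronic energy above the minimum at the reactant end of the path at ωB97M-V/def2-TZVP//B3LYP-D3(BJ)/def2-SVP in the gas phase. The end points are separated by a reaction energy of 49.7 kcal/mol in electronic energy between the minima at the two ends of the path at ωB97M-V/def2-TZVP//B3LYP-D3(BJ)/def2-SVP in the gas phase. On the shift, set against B3LYP-D3(BJ)/def2-SVP, ωB97M-V/def2-TZVP//B3LYP-D3(BJ)/def2-SVP lowers the barrier, counted from the minimum at the reactant end of the path, by 2.3 kcal/mol, both in electronic energy in the gas phase.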